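`CC[C@H]1[C@H]([N+](=O)[O-])[C@H:6]2[CH:2]=[N:5][C@@H:8]1[N:3]=[N:4]2>>CC[C@H]1[C@H]([N+](=O)[O-])[CH:6]=[CH:2][N:5]=[CH:8]1.[N:4]#[N:3]`

`O=[N+]([O-])[C@H]1[C@H](C(F)(F)F)[C@H:8]2[N:3]=[N:4][C@@H:6]1[CH:2]=[N:5]2>>O=[N+]([O-])[C@H]1[C@H](C(F)(F)F)[CH:8]=[N:5][CH:2]=[CH:6]1.[N:4]#[N:3]`

Taken from left to right as drawn, each of the two reactions is a retro-Diels-Alder loss of dinitrogen from the bridged adduct of an azine and an alkene or allene.

The ethyl member and the trifluoromethyl member differ at one position: the ethyl group of the ethyl member is a trifluoromethyl group in the trifluoromethyl member. The left-hand side of each reaction is one bridged bicyclic molecule. Its bridgehead carbons are C6 and C8, joined by three bridges of two atoms each: C2 and N5, drawn with a double bond; N3 and N4, also drawn with a double bond; and two saturated ring carbons, one bearing the nitro group and the other the changed group. The nitro-bearing carbon is bonded to C6, and the carbon with the changed group is bonded to C8. The right-hand side of each reaction is two molecules: dinitrogen, made up of N3 and N4, and a six-membered ring with N5 as its one nitrogen atom. In both members the bonds C6-N4 and N3-C8 are gone. C6-C2 and C8-N5 each rise to a double bond, N5-C2 drops to a single bond, and N4-N3 rises to a triple bond. On both sides of both reactions the changed group stands on the ring carbon next to C8, and C6 lies beyond the nitro-bearing carbon from that ring carbon.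

At neither level is a structure relaxed again: reactants and products stand as optimised at B3LYP-D3(BJ)/def2-SVP; a reaction energy is, for both members, the difference between the separate, relaxed molecules of the two sides, left-hand side subtracted from right-hand side; lower means more negative or less positive, and a lower member is named only where the two differ by more than 1.0 kcal/mol; what is compared throughout is the electronic reaction energy in the gas phase.

For the reaction energy at B3LYP-D3(BJ)/def2-SVP the calculation returns -32.1 kcal/mol for the ethyl member and -33.2 kcal/mol for the trifluoromethyl member: the trifluoromethyl member is lower in reaction energy by 1.1 kcal/mol.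

At ωB97M-V/def2-TZVP, -34.8 kcal/mol is computed as the reaction energy of the ethyl member, -36.2 kcal/mol as that of the trifluoromethyl member: the trifluoromethyl member is lower in reaction energy by 1.4 kcal/mol.

Run the trifluoromethyl member's reaction forwards and the ethyl member's backwards, on paper: the energy of that exchange is the trifluoromethyl member's reaction energy less the ethyl member's.

Between B3LYP-D3(BJ)/def2-SVP and ωB97M-V/def2-TZVP the shifts in reaction energy are -2.7 kcal/mol for the ethyl member, -3.0 kcal/mol for the trifluoromethyl member; the difference was -1.1 kcal/mol and becomes -1.4 kcal/mol: a change of 0.3 kcal/mol.

In this class, where 416 pairs of 385 reactions are counted, by size, reaction energies shift by 3.1 kcal/mol in the median and differences change by 0.2 kcal/mol; eight in ten differences change by no more than 0.5 kcal/mol; ranking is possible at B3LYP-D3(BJ)/def2-SVP for 191 pairs: at ωB97M-V/def2-TZVP the ranking comes out the same in 168, opposite in none, too close to call in 23; this pair was itself counted for the class.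

For one more pair from the class, no correction is applied: the difference at B3LYP-D3(BJ)/def2-SVP is taken over at ωB97M-V/def2-TZVP, and eight times out of ten that misses by 0.5 kcal/mol or less; the lower member stays the lower in 168 of 191 pairs that can be ranked; for a single reaction energy the median shift is 3.1 kcal/mol: at least twice a difference's 0.2 kcal/mol; whether either level is right in itself, these counts do not say.

This pair's own difference changes by 0.3 kcal/mol between the two settings, within the rule's 0.5 kcal/mol; the trifluoromethyl member stays the lower member, at B3LYP-D3(BJ)/def2-SVP and at ωB97M-V/def2-TZVP.

How often such an estimate holds was counted on some computed cases of the class; for further cases it may hold less often.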